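`C[C:8](=[CH2:5])/[CH:4]=[CH:6]/C.O=[N+]([O-])[CH:7]=[CH2:2]`

Student: How high is the barrier of this cycloaddition, and what does the number depend on?

Tutor: Look at the ring in which the bonds change. At the saddle point the reacting atoms C5, C8, C4, C6, C7 and C2 form a ring of six atoms, and the arrangement there is exo. Four of these atoms come from `C[C:8](=[CH2:5])/[CH:4]=[CH:6]/C`, the other two from `O=[N+]([O-])[CH:7]=[CH2:2]`. Read the chain of the diene from its methylene end: C5 is doubly bonded to C8, which bears a methyl group; C8 is singly bonded to C4; C4 is doubly bonded to C6, which bears the other methyl group. In the second molecule C7 carries the nitro group and C2 is the methylene end.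

Now read the product, `C[C:8]1=[CH:4][C@@H:6](C)[C@H:7]([N+](=O)[O-])[CH2:2][CH2:5]1`. C5-C2 forms and C6-C7 forms, so two new bonds close a cyclohexene. C5-C8 drops to a single bond, C4-C6 drops to a single bond, and C2-C7 drops to a single bond. C8-C4 rises to a double bond. The methyl group on C6 and the nitro group on C7 end up on neighbouring ring carbons.

The saddle point and the minima on both sides of it were optimised at B3LYP-D3(BJ)/def2-SVP in the gas phase. Every other level named below is a single point on those geometries. That leaves your question in a sharper form. What does the dispersion term do to the barrier? What does going from the geometry's own level to each of the other levels do to it? And how high is the barrier at each of them?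

A convention is needed for the energies: unless something else is named, an energy here is an electronic energy at B3LYP-D3(BJ)/def2-SVP in the gas phase, and a barrier is counted from the separated molecules.

Take the dispersion term to begin with: at B3LYP-D3(BJ)/def2-SVP, in electronic energy, the D3(BJ) dispersion term lowers the barrier, counted from the separated molecules, by 9.0 kcal/mol.

Next, keep the basis set of the geometry and exchange the functional: in electronic energy in the gas phase, the change from B3LYP-D3(BJ)/def2-SVP to ωB97X-D/def2-SVP//B3LYP-D3(BJ)/def2-SVP raises the barrier, counted from the separated molecules, by 4.4 kcal/mol.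

With that same functional and the other basis set, in electronic energy in the gas phase, the change from B3LYP-D3(BJ)/def2-SVP to ωB97X-D/def2-TZVP//B3LYP-D3(BJ)/def2-SVP raises the barrier, counted from the separated molecules, by 8.4 kcal/mol.

For the remaining level, in electronic energy in the gas phase, the change from B3LYP-D3(BJ)/def2-SVP to ωB97M-V/def2-TZVP//B3LYP-D3(BJ)/def2-SVP raises the barrier, counted from the separated molecules, by 8.6 kcal/mol.

With the shifts told, the heights themselves can be set side by side: the barrier in electronic energy above the separated molecules in the gas phase, always with the saddle point and the minima on both sides as optimised at B3LYP-D3(BJ)/def2-SVP, comes to 4.7 kcal/mol at B3LYP-D3(BJ)/def2-SVP, 13.7 kcal/mol at B3LYP/def2-SVP, 13.4 kcal/mol at ωB97M-V/def2-TZVP, 9.1 kcal/mol at ωB97X-D/def2-SVP and 13.2 kcal/mol at ωB97X-D/def2-TZVP.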